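`[BH3-:9][NH3+:4].CC(=O)OCC/[CH:3]=[N:5]/C`

Start with the bonds to be made and broken, H4-N5, H9-C3, H4-N4 and B9-H9, and keep the drawing in front of you: `[BH3-:9][NH3+:4].CC(=O)OCC/[CH:3]=[N:5]/C>>[BH2:9][NH2:4].CC(=O)OCC[CH2:3][NH:5]C`. As drawn, from left to right, this step is a transfer of two hydrogens from an amine borane to an imine. What are the two molecules? On the left stands the amine borane: B9 carries three hydrogens, H9 among them, and is joined to N4, which carries three hydrogens, H4 among them; B9 has the formal minus charge, N4 the formal plus. Beside it stands the imine, with its double bond between C3 and N5. What sits at those two atoms? N5 bears a methyl group; C3 bears one hydrogen and a chain of two methylene groups that ends at the oxygen of an acetate ester. Where does each hydrogen go? H4 goes from nitrogen to nitrogen: H4-N4 breaks and H4-N5 forms. H9 goes from boron to carbon: B9-H9 breaks and H9-C3 forms. C3-N5 drops to a single bond. What is new in the products? N5 now bears the former H4, C3 bears a second hydrogen, the former H9, B9 and N4 bear two hydrogens each, and the formal charges are gone. Electronic energies in the gas phase, barriers from the separated molecules; both levels on geometries from B3LYP-D3(BJ)/def2-SVP. From B3LYP-D3(BJ)/def2-SVP to B3LYP-D3(BJ)/def2-TZVP this step's barrier goes from 3.1 kcal/mol to 8.5 kcal/mol: by +5.4 kcal/mol. The 73 steps of its class computed alike show +4.5 kcal/mol in the median for that change, eight of ten between +4.1 kcal/mol and +6.0 kcal/mol: this step lies inside that span. For a next step of this class computed alike: add the class's median to the barrier at B3LYP-D3(BJ)/def2-SVP and allow for 1.5 kcal/mol: in eight of ten or more of these steps the sum lay that near the barrier at B3LYP-D3(BJ)/def2-TZVP. Left as it stands, this step's 3.1 kcal/mol at B3LYP-D3(BJ)/def2-SVP lies 5.4 kcal/mol from its barrier at B3LYP-D3(BJ)/def2-TZVP; with the median added the sum reads 7.6 kcal/mol and misses by 0.9 kcal/mol: within the allowance. The 73 steps counted include this step.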